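Next to the moving bond of `C(C)(C[C@H]1[CH2:6][N:1]([C@@H:2](CC(C)C)C(N1)=O)[C:4](=[O:3])/[CH:5]=C/c1ccc(cc1)C(F)(F)F)C`, case A, stand an acyl carbon, C4, and the ring carbons C2 and C6, all around N1; next to the moving bond of `C1[CH2:10][N:12]([C@H:11](c2nc(cn21)-c1ccccc1)CC1CCCCC1)[C:8](=[O:7])[C@@H:9](C)CC`, case B, stand an acyl carbon, C8, and the ring carbons C10 and C11, all around N12. You asked me this: which of these amides turns over the lower barrier? The step, each time, is a rotation around the carbon-nitrogen bond of a tertiary amide. Start with what is alike: each nitrogen belongs to a six-membered ring, each has a ring methylene on one flank, and each has a ring methine with a side chain on the other. The neural network potential OrbMol v2 gave both geometries and energies. The differences at the moving part begin on the acyl side. C4 is bonded to C5, an alkene carbon leading to a phenyl ring with a trifluoromethyl group at its para position, whereas C8 is bonded to C9, a saturated carbon carrying a methyl and an ethyl group. The ring flanks differ as well. C2 carries an isobutyl group and is bonded to the carbonyl carbon of a ring lactam, and the same ring holds a methine with a further isobutyl group beside C6. C11 carries a cyclohexylmethyl group and is bonded to a carbon of a fused five-membered imidazole, which bears a phenyl group on its far side.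

Take case A first, and keep O3 in view as a marker. In the first minimum C6 of case A stands on the side of O3, and in the second minimum C2 does. At the transition state C4-N1 of case A comes to 1.45 Å; it is 1.38 Å in the first minimum and 1.38 Å in the second minimum. A turn about C4-C5 of case A comes with the motion. Values are gas-phase electronic energy, measured from the starting minimum. The turn demands a climb of 12.1 kcal/mol to the saddle point for case A. A single starting conformer stands behind each barrier. The end of case A lies 2.6 kcal/mol above the start. The potential imitates ωB97M-V with def2-TZVPD.

Now case B, with O7 as the marker. In the first minimum C10 of case B stands on the side of O7, and in the second minimum C11 does. In the first minimum C8-N12 of case B is 1.37 Å, at the transition state 1.44 Å, in the second minimum 1.37 Å. C9-C8 of case B turns as well on the way. Here the same motion takes a climb of 17.7 kcal/mol to the saddle point for case B. The second minimum of case B sits 3.8 kcal/mol above the first. Each molecule has a single located saddle point here, and others may exist. Now set the two climbs side by side for your answer. Case A passes over a barrier 5.6 kcal/mol lower than that of case B. Look back at the drawings before you credit that gap to the acyl side alone: the trifluoromethylphenyl ring, the lactam, the imidazole and the cyclohexyl ring all lie away from the moving bond. These molecules differ in more than the groups beside the axis.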